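At the reactant end of the path no bond has started to change, and the drawing is all there is to go on: `CC(C)(C)[C:7](=[O:8])[N-:6][N+:1]#[C:2]c1cccc(Cl)c1>>CC(C)(C)[c:7]1[o:8][c:2](-c2cccc(Cl)c2)[n:1][n:6]1`. As drawn, from left to right, this step is a ring closure of an N-acyl nitrile imine to a 1,3,4-oxadiazole. Trust the drawing only as far as it can be checked, atom by atom. On the left, N6 carries the negative charge and N1 the positive one, and the two nitrogens are bonded to each other. N1 is triply bonded to C2, which bears the chlorophenyl ring with its chlorine in the meta position. N6 is bonded to C7, which bears the tert-butyl group and is doubly bonded to O8. The chain O8, C7, N6, N1, C2 is open, with O8 and C2 at its two ends. On the right, these same five atoms make a five-membered ring, and the formal charges are gone. One bond forms: C2-O8, and it closes the ring. Read from the drawing alone, C7-O8 drops to a single bond, N6-C7 rises to a double bond and C2-N1 drops to a double bond. The drawing says nothing about the way from one side to the other, and nothing about its cost. Only the calculation can speak to that, so its terms come now.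

For the energies, unless something else is named, barriers are counted from the minimum at the reactant end of the path and given in electronic energy, in the gas phase, at B3LYP-D3(BJ)/def2-SVP. For the bonds, the charges are IAO charges and the bond orders are of Wiberg's kind, in the IAO basis. Where does the transition state lie? The transition state is reached at 29% of the stretch of the path in which the bonds change. How far has the forming bond C2-O8 come at that point? Early or late is judged here by the bond order: the forming bond has come 16% of its way at the transition state (early under 40%, late over 60%), which makes it early; the place on the way, in per cent of the stretch, is a second measure. And how high is that point? The climb comes out as a 6.1 kcal/mol barrier above the minimum at the reactant end of the path, in electronic energy at B3LYP-D3(BJ)/def2-SVP in the gas phase, with a 4.7 kcal/mol barrier above the minimum at the reactant end of the path, in electronic energy at ωB97M-V/def2-TZVP//B3LYP-D3(BJ)/def2-SVP in the gas phase beside it. Along the path the bonds change in one stage.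

Look next at O8 and C2, the two atoms of the new bond. What separates them further along the stretch? At 50% of the stretch of the path in which the bonds change, the electronic energy at B3LYP-D3(BJ)/def2-SVP in the gas phase is 4.6 kcal/mol above the minimum at the reactant end of the path, with C2-O8 at 2.08 Å (bond order 0.39). Where does C2-O8 pass the midpoint of its change? C2-O8 reaches half of its change at 63% of the stretch of the path in which the bonds change. What remains of the gap between C2 and O8 further on? At 95% of the stretch of the path in which the bonds change, the electronic energy at B3LYP-D3(BJ)/def2-SVP in the gas phase is 19.7 kcal/mol below the minimum at the reactant end of the path, with C2-O8 at 1.48 Å (bond order 0.98). Yet the point at 95% of that stretch is not the path's end: its energy stands 13.7 kcal/mol above the minimum at the product end of the path. The calculation gives a reaction energy of -33.4 kcal/mol between the minima at the two ends of the path, in electronic energy at B3LYP-D3(BJ)/def2-SVP in the gas phase. This step's reaction energy is better taken from ωB97M-V/def2-TZVP, which on the same geometries gives -43.3 kcal/mol.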